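Take the left-hand structure of this reaction and read off what sits on the reacting atoms: `COc1cccc([C:8]2=[CH:7][C@H:6](C)[S:2](=O)(=O)[CH2:4]2)c1>>COc1cccc([C:8](/[CH:7]=[CH:6]\C)=[CH2:4])c1.O=[S:2]=O`. C6 carries a methyl group and a hydrogen, and it is bonded to S2 and to C7. C4 is a plain methylene, bonded to S2 and to C8. C8 carries the methoxyphenyl group and shares the ring double bond with C7, which bears one hydrogen. S2 carries two oxygens. How large is the ring? It has five members.

Now look at the right-hand side. Where has the sulfur gone? It leaves with its two oxygens as a small molecule of its own. The methoxyphenyl group stays on C8, and the methyl group stays on C6. As drawn, from left to right, this step is a cheletropic loss of sulfur dioxide from a 3-sulfolene to a diene.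

Which bonds have to change? C6-S2 breaks. C4-S2 breaks. C6-C7 rises to a double bond. C8-C4 rises to a double bond. C7-C8 drops to a single bond. So two bonds break and three bonds change their order.

What would you expect from the drawing alone? A forecaster reasoned that both carbon-sulfur bonds would break in a single concerted event. It reasoned that nothing would form between the carbons, so no intermediate should appear and the path should run in one stage. The forecaster thought that the cost would come from stretching two fairly strong carbon-sulfur bonds at once. It expected only partial conjugation in the growing diene at the transition state. It expected slight help from the methoxyphenyl group on C8 and from the methyl group on C6. It concluded that the barrier would stay near that of the unsubstituted ring. The forecaster reasoned that C6-S2 would be the weaker bond, with a secondary carbon at C6 and a primary one at C4. It expected C6-S2 to change before C4-S2. It judged that the geometry would lie roughly midway, and it expected a central transition state.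

You now have plenty to test, so let us walk the path from the reactant end. Before the walk, you need the terms: the level is B3LYP-D3(BJ)/def2-SVP in the gas phase and the energies are given in electronic energy, unless something else is named; a barrier is counted from the minimum at the reactant end of the path. By bond order is meant the Wiberg bond order in the IAO basis.

Keep your eye on the two bonds to S2, on their lengths and on their bond orders. Pick a point on the climb and read those two bonds there. 49% into the stretch of the path in which the bonds change, the electronic energy at B3LYP-D3(BJ)/def2-SVP in the gas phase stands at 22.4 kcal/mol above the minimum at the reactant end of the path; C6-S2 is 2.46 Å long (bond order 0.30), C4-S2 is 2.08 Å long (0.51).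

Where is the summit of the path? The transition state comes at 56% of the stretch of the path in which the bonds change. Can you give that position a name? The blind forecast that the transition state would be central holds: judged by how far the bond changes have come, the transition state is central.

How high is that summit? The climb comes out as a barrier in electronic energy above the minimum at the reactant end of the path at B3LYP-D3(BJ)/def2-SVP in the gas phase that comes to 22.7 kcal/mol. Beside it stands a barrier in electronic energy above the minimum at the reactant end of the path at ωB97M-V/def2-TZVP//B3LYP-D3(BJ)/def2-SVP in the gas phase that comes to 37.3 kcal/mol. Regarding the height, the blind forecast of 30.0 kcal/mol for the barrier in electronic energy above the minimum at the reactant end of the path at B3LYP-D3(BJ)/def2-SVP in the gas phase was 7.3 kcal/mol too high.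

Now return to the two carbon-sulfur bonds. Do they change together or one after the other? Take each bond in turn. C6-S2 reaches half of its change at 43% of the stretch of the path in which the bonds change, and C4-S2 reaches half of its change at 59% of that stretch. On the sequence of the two, the blind forecast that C6-S2 would change before C4-S2 along the path has the numbers leaning its way: they put C6-S2 ahead, though not by enough on every measure for a firm call.

What of the overall shape of the path? The forecast that the path would run in one stage holds: along the path the bonds change in one stage.

Now cross the summit and go on down the far side. Look at the same two bonds once more, at the furthest point we shall visit today. 98% into the stretch of the path in which the bonds change, the electronic energy at B3LYP-D3(BJ)/def2-SVP in the gas phase stands at 12.2 kcal/mol above the minimum at the reactant end of the path; C6-S2 is 2.93 Å long (bond order 0.03), C4-S2 is 2.63 Å long (0.11). Mark this: the point at 98% of that stretch is not the path's end: its energy stands 9.0 kcal/mol above the minimum at the product end of the path. The calculation gives a reaction energy in electronic energy between the minima at the two ends of the path at B3LYP-D3(BJ)/def2-SVP in the gas phase that comes to 3.2 kcal/mol. With the geometries unchanged, a better level, ωB97M-V/def2-TZVP, gives this step a reaction energy of +17.1 kcal/mol.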